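`CO/[CH:3]=[CH:2]\[CH:8]=[CH2:5].N#C[C:9]#[CH:7]>>CO[C@@H:3]1[CH:2]=[CH:8][CH2:5][CH:7]=[C:9]1C#N`

`N#C/[CH:3]=[CH:2]\[CH:8]=[CH2:5].N#C[C:9]#[CH:7]>>N#C[C@H:3]1[CH:2]=[CH:8][CH2:5][CH:7]=[C:9]1C#N`

The two reactions drawn here belong to one class: read from left to right, each is a Diels-Alder reaction with an alkyne as the dienophile.

In the methoxy member and the cyano member alike, the alkyne is the same molecule: C9 and C7 joined by a triple bond, with a cyano group on C9 and a hydrogen on C7. The partner in each is an open chain of four carbons running C3, C2, C8, C5, with double bonds at C2-C3 and C5-C8 and a methylene end at C5. Two new bonds form, C5-C7 and C3-C9, and no bond breaks outright. C2-C3 and C5-C8 each drop to a single bond, C8-C2 rises to a double bond, and C7-C9 drops from a triple to a double bond. The one group that differs sits on C3, an atom that gains a bond: a methoxy group, attached through its oxygen, in the methoxy member, and a cyano group, attached through its carbon, in the cyano member. Both products are six-membered rings made of C3, C2, C8, C5, C7 and C9, with double bonds at C2-C8 and C7-C9 and a methylene at C5. The cyano group on C9 stays put, right next to C3, which carries the methoxy group in the methoxy member's product and a second cyano group in the cyano member's.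

All barriers here come from one level, B3LYP-D3(BJ)/def2-SVP, in the gas phase; each structure is optimised at B3LYP-D3(BJ)/def2-SVP, and the harmonic frequencies are computed on it at the same level; gaps of 1.0 kcal/mol or less are left uncalled; the zero of both barriers is the separated molecules; the free energies are for 298.15 K, each molecule taken as an ideal gas at 1 atm; the free energy, unlike the electronic energy, counts that two separate molecules give up free motion to reach one saddle point.

In electronic energy, the methoxy member has a barrier of 11.8 kcal/mol and the cyano member one of 17.3 kcal/mol; the gap is 5.5 kcal/mol, and the lower barrier is the methoxy member's.

The barriers in free energy are 25.0 kcal/mol for the methoxy member and 29.5 kcal/mol for the cyano member: the two lie 4.5 kcal/mol apart, and the methoxy member has the lower barrier.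

Between electronic energy and free energy the two barriers move by +13.2 kcal/mol (the methoxy member) and +12.2 kcal/mol (the cyano member); the cyano member's barrier less the methoxy member's makes a gap of +5.5 kcal/mol before the change and of +4.5 kcal/mol after, a move of 1.0 kcal/mol.

Over 97 counted pairs, made of 133 reactions of this class, by size, the median move is 12.4 kcal/mol for a barrier and 0.3 kcal/mol for a gap, and eight gaps of ten move by 0.7 kcal/mol or less; counted over the 62 pairs whose gap is called in electronic energy: the same order in free energy in 57, the other order in none, too close to call in 5; the count takes in this pair too.

With a further pair of the class in view, carry the gap over from electronic energy to free energy unchanged and allow 0.7 kcal/mol, which covers eight cases of ten; against a gap's 0.3 kcal/mol, a barrier's own median move is 12.4 kcal/mol: twice as much or more; these numbers are on the change of the kind of energy alone, not on how true the harmonic treatment is.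

This pair's gap moves by 1.0 kcal/mol, beyond the allowance of 0.7 kcal/mol; and the order stands: the lower barrier is the methoxy member's in electronic energy and in free energy.

How often such an estimate holds was counted on some computed cases of the class; for further cases it may hold less often.

Outside that comparison, on the same geometries, the more reliable ωB97M-V/def2-TZVP gives electronic barriers of 19.5 kcal/mol for the methoxy member and 24.2 kcal/mol for the cyano member.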